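Two methyl groups and a pyridine ring are the groups attached to the reacting atoms in `C[N:5]=[N+:4]=[N-:2].C[C:1]#[C:3]c1cccnc1>>C[n:5]1[n:4][n:2][c:1](C)[c:3]1-c1cccnc1`. The step drawn here, read from left to right, is a 1,3-dipolar cycloaddition of an azide to an alkyne. The azide `C[N:5]=[N+:4]=[N-:2]` is an unbranched chain of three nitrogens, N5, N4 and N2. N5 carries a methyl group, N4 bears the formal positive charge, and N2, the terminal atom, bears the formal negative charge and has no substituent. The alkyne `C[C:1]#[C:3]c1cccnc1` is an internal one: C1 carries a methyl group and C3 carries the pyridine ring, attached through a ring carbon with one ring carbon between it and the ring nitrogen. Two bonds form, N5-C3 and N2-C1. They close the five-membered ring of the triazole `C[c:1]1[n:2][n:4][n:5](C)[c:3]1-c1cccnc1`, made up of N5, N4, N2, C1 and C3, and this product carries no formal charges. C3-C1, a triple bond in the alkyne, is a ring bond of the product. There the methyl group on N5 and the pyridine ring on C3 stand on adjacent ring atoms, and the methyl-bearing C1 is adjacent to N2. The structures are the gas-phase ones throughout, and a solvent model is laid on them in single-point calculations; barriers are heights above the separated molecules; barriers are told in electronic energy, at B3LYP-D3(BJ)/def2-SVP. This step's barrier stands at 17.3 kcal/mol in a conductor-like polarizable continuum model of acetonitrile and at 16.6 kcal/mol in the SMD (solvation model based on density) continuum model of acetonitrile: a change of -0.7 kcal/mol. Among the steps counted for the class, 465 in all, eight of ten shifts lie from -1.3 kcal/mol to -0.8 kcal/mol, around a median of -1.1 kcal/mol; this step belongs to those counted and lies above that span. As for a further step of this class, take 1.1 kcal/mol off the value in the conductor-like model of acetonitrile, and the result estimates that step's barrier in the SMD model of acetonitrile; the margin on that is 0.3 kcal/mol, the span's greatest distance from the median; no error of a continuum model is in that margin, only the spread of the shift. On the present step 17.3 kcal/mol less 1.1 kcal/mol comes out at 16.2 kcal/mol, while the SMD model of acetonitrile gives 16.6 kcal/mol, so that 0.4 kcal/mol lies between the two, outside the margin; had nothing been taken off, 0.7 kcal/mol would lie between the two.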